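Notes to self, one step, read from the structures.

Start at the reactant end, with `CS[C:3](=[S:5])[O:4][c:7]1cccc(C=O)c1`. C3 carries three neighbours: a sulfur with a methyl group on it, S5 as a double-bonded sulfur, and O4 as a single-bonded oxygen. O4 links C3 to C7, a carbon of a six-membered ring, and that ring also bears an aldehyde group in the meta position relative to C7. The other side of the drawing has the same ring and the same aldehyde group, with C7 on S5 and with O4 as a double-bonded oxygen on C3. The whole change as drawn is `CS[C:3](=[S:5])[O:4][c:7]1cccc(C=O)c1>>CS[C:3]([S:5][c:7]1cccc(C=O)c1)=[O:4]`.

As drawn, from left to right, this step is a 1,3 shift of an aryl group from oxygen to sulfur in O-aryl thiono compounds.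

Setting the two structures side by side: C7-S5 forms and C7-O4 breaks. Around C3 the drawing shows a swap as well: O4-C3 rises to a double bond and C3-S5 drops to a single bond. So the aryl ring leaves O4 and ends up on S5, while C3 keeps all three of its neighbours. S5 has C3 as its only neighbour in the reactant, and both C3 and C7 in the product. O4 goes the other way, from two neighbours, C3 and C7, to C3 alone. The methyl group and the aldehyde group stay where they are in both structures.

Things to work out from here: how high the climb goes, where along the path the transition state stands, and how the two ends compare in energy.

Ground rules for the numbers: the level is B3LYP-D3(BJ)/def2-SVP in the gas phase, the energies are given in electronic energy and a barrier is counted from the minimum at the reactant end of the path, unless something else is named. Also, by bond order is meant the Wiberg bond order in the IAO basis, by charge the IAO charge.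

The bonds to read are C7-S5 and C7-O4. At 26% of the stretch of the path in which the bonds change, the electronic energy at B3LYP-D3(BJ)/def2-SVP in the gas phase is 31.0 kcal/mol above the minimum at the reactant end of the path, with C7-S5 at 2.43 Å (bond order 0.22), C7-O4 at 1.64 Å (0.74).

How high does the path go? The calculation gives a 39.5 kcal/mol barrier above the minimum at the reactant end of the path, in electronic energy at B3LYP-D3(BJ)/def2-SVP in the gas phase. Beside it stands a 40.9 kcal/mol barrier above the minimum at the reactant end of the path, in electronic energy at ωB97M-V/def2-TZVP//B3LYP-D3(BJ)/def2-SVP in the gas phase.

Where does the transition state lie? 48% of the stretch of the path in which the bonds change lies before the transition state.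

How far have C7-S5 and C7-O4 come there, by bond order? Early or late is judged here by the bond orders: on average the two forming and breaking bonds have come 53% of their way at the transition state (early under 40%, late over 60%), which makes it central; the place on the way, in per cent of the stretch, is a second measure.

The path has a single stage.

Over the top, C7-S5 and C7-O4 are again the bonds to read. At 75% of the stretch of the path in which the bonds change, the electronic energy at B3LYP-D3(BJ)/def2-SVP in the gas phase is 28.0 kcal/mol above the minimum at the reactant end of the path, with C7-S5 at 2.13 Å (bond order 0.84), C7-O4 at 2.10 Å (0.12).

From the point at 75% of that stretch the energy has 41.1 kcal/mol yet to fall to the minimum at the product end of the path. Over the whole step the calculation finds a -13.1 kcal/mol reaction energy between the minima at the two ends of the path, in electronic energy at B3LYP-D3(BJ)/def2-SVP in the gas phase.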